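The question is how the step `FC(F)(F)O[C@H:4]1[CH2:2][C:8](c2ccccc2)=[N:7]1>>FC(F)(F)O/[CH:4]=[N:7]/[C:8](c1ccccc1)=[CH2:2]` runs from left to right, bond by bond, and how high its barrier stands.

C2-C4 has to break. C2-C8 rises to a double bond, N7-C4 rises to a double bond, and C8-N7 drops to a single bond. The step drawn here, read from left to right, is a four-electron ring opening of a 1-azetine.

The reactant is a four-membered ring with one nitrogen. C4 bears a hydrogen and the trifluoromethoxy group, attached through its oxygen. C8 bears the phenyl group. C2 is a methylene group bonded to C4 and C8, and N7 closes the ring between C4 and C8. Once the ring has opened, the four ring atoms form an open chain running C4, N7, C8, C2. The oxygen then stands on the carbon of the new carbon-nitrogen double bond, and the phenyl group on the inner carbon of the new carbon-carbon double bond.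

Four questions are open. How far has C2-C4 stretched at the saddle point? How far have the other three bonds moved? Which end of the breaking bond takes up charge? Where between reactant and product does the structure lie?

By bond order is meant the Wiberg bond order in the IAO basis, by charge the IAO charge, at B3LYP-D3(BJ)/def2-SVP.

The calculation finds a saddle point with a single imaginary frequency of 611i cm-1. The optimised structures have C2-C4 at 1.56 Å at the reactant end of the path and C2-C4 at 2.08 Å at the transition state. In terms of bonding, C2-C4 has covered 47% of the way to its product bond order. The three bonds that change order stand at a bond order of 1.32 for C2-C8, a bond order of 1.33 for N7-C4 and a bond order of 1.45 for C8-N7.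

Now the two ends of the breaking bond. The methylene end carries -0.31 e on C2 at the reactant end of the path and -0.37 e on C2 at the transition state. The carbon bearing the oxygen carries 0.19 e on C4 at the reactant end of the path and 0.21 e on C4 at the transition state.

As for the position on the path, the saddle point is central, and the path runs in one stage.

How high is the climb, and where does the step end? What follows is electronic energy at ωB97M-V/def2-TZVP on geometries from B3LYP-D3(BJ)/def2-SVP in the gas phase wherever nothing else is named, with each barrier counted from the reactant at its lowest located minimum. The ring opening faces a 30.6 kcal/mol barrier in electronic energy above the reactant at its lowest located minimum at ωB97M-V/def2-TZVP//B3LYP-D3(BJ)/def2-SVP in the gas phase. The step closes with a reaction energy in electronic energy between the separate, relaxed molecules of the two sides at ωB97M-V/def2-TZVP//B3LYP-D3(BJ)/def2-SVP in the gas phase that comes to -1.8 kcal/mol.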